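At the reactant end of the path, before any bond has started to change, all atoms of the step still belong to one molecule, `CCOc1ccc(C2=CC(=O)C(=O)O2)cc1`. The step as drawn, with its reacting atoms labelled, is `CCOc1ccc([C:9]2=[CH:3][C:10](=[O:4])[C:2](=[O:7])[O:5]2)cc1>>CCOc1ccc([C:9]([CH:3]=[C:10]=[O:4])=[O:5])cc1.[C-:2]#[O+:7]`. As drawn, from left to right, this step is a loss of carbon monoxide from a furan-2,3-dione to an alpha-oxoketene.

The reactant is built on a five-membered ring of four carbon atoms and one oxygen atom. Going round it by labels, O5 is joined to C9, C9 to C3 by a double bond, C3 to C10, C10 to C2, and C2 back to O5. Two carbonyl groups stand on neighbouring ring atoms: O4 is double-bonded to C10, and O7 is double-bonded to C2. C2, O7 and the ring oxygen O5 make up an ester group. C9 carries the aryl group, a benzene ring with an ethoxy group para to the point of attachment. C3 carries one hydrogen atom and is the only ring atom with a hydrogen. C10 and C2 carry nothing beyond their oxygen atoms and their ring neighbours.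

Two bonds break in this step, O5-C2 and C2-C10, and both are bonds of C2. No new pair of atoms becomes bonded. With both of these bonds gone, the ring is open and C2 departs with O7 as carbon monoxide, `[C-:2]#[O+:7]`. In that molecule C2-O7 rises to a triple bond, drawn with a formal negative charge on C2 and a formal positive charge on O7. The remaining ring atoms and O4 stay in one open chain, `CCOc1ccc([C:9](=[O:5])[CH:3]=[C:10]=[O:4])cc1`, in which the aryl group, C9, C3, C10 and O4 are linked in that sequence, with O5 on C9. Along that chain, O5-C9 rises to a double bond, and the former ring oxygen O5 is now a ketone oxygen on C9. C3-C9 drops to a single bond. C10-C3 rises to a double bond, and O4 stays on C10, which gives the ketene unit of C3, C10 and O4. The aryl group stays on C9 and the hydrogen stays on C3. One molecule enters the step and two molecules leave it.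

At B3LYP-D3(BJ)/def2-SVP in the gas phase: electronic energies, counted from the minimum at the reactant end of the path; a bond's progress is the share made of its change in Wiberg bond order between the path's two ends. 29.1 kcal/mol is the barrier, +20.1 kcal/mol the reaction energy. At the saddle point O5-C2 measures 2.07 Å (bond order 0.25) and C2-C10 measures 2.10 Å (bond order 0.34). 68%: so far, on the mean, the two breaking bonds have come at the saddle point; over 158 steps of the class, computed alike, the median is 69%, and the middle eight tenths run from 65% to 74%: this step lies inside that span. Cut in two at their median reaction energy, +18.8 kcal/mol, these steps part so: the less uphill half has its saddle points at a median of 67%, the other half at 72%: in this class the bonds have come less far at the saddle points of the less uphill steps; this step is of the more uphill half. Three classes, computed alike and ordered by their median reaction energies, each with that median and, behind it, the median of how far the bonds have come at its saddle points: 57 steps of the kind a 1,3-dipolar cycloaddition of an azomethine imine to an alkyne: -58.7 kcal/mol, 24%; 657 steps of the kind a 1,3-dipolar cycloaddition of a diazo compound to an alkene: -23.3 kcal/mol, 34%; this step's own class, 158 steps: +18.8 kcal/mol, 69%. In 78 of every 100 steps of this step's class the bond that stands in O5-C2's place is further along at the saddle point than the one in C2-C10's, in 0 the other way round; in 22 the two are level or no call can be made; for this step no call can be made. A next step of this step's class has 5 points to allow for around the class's median: eight of ten or more of its steps keep within that; less far the less uphill that next step is. B3LYP-D3(BJ)/def2-SVP puts this step's reaction energy too high: on the same geometries ωB97M-V/def2-TZVP gives +13.0 kcal/mol. At ωB97M-V/def2-TZVP the median reaction energy for this step's class would be about +12 kcal/mol in place of +18.8 kcal/mol. At ωB97M-V/def2-TZVP the median reaction energy for the 1,3-dipolar cycloaddition of a diazo compound to an alkene would be about -31 kcal/mol in place of -23.3 kcal/mol.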